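`C/[N:4]=[N+:8](\C)[N-:9]C(=O)C(F)(F)F.FC[C:7]#[CH:6]>>C[N:4]1[N:8](C)[N:9](C(=O)C(F)(F)F)[C:7](CF)=[CH:6]1`

`C/[N:4]=[N+:8](\C)[N-:9]C.FC[C:7]#[CH:6]>>C[N:4]1[N:8](C)[N:9](C)[C:7](CF)=[CH:6]1`

Read from left to right, both reactions drawn here are of one class: each is a 1,3-dipolar cycloaddition of an azimine to an alkyne.

The single change between the two structures sits on N9: the trifluoroacetyl member carries a trifluoroacetyl group there, bonded through its carbonyl carbon, and the methyl member carries a methyl group. Everything else in the two drawings is the same. Each azimine is a chain of three nitrogens, N4, N8 and N9, with one methyl group on N4 and another on N8. N4 is double-bonded to N8, N8 carries the formal positive charge and N9 the formal negative charge. The partner in both reactions is one terminal alkyne: C6 bears the hydrogen, and C7 bears a fluoromethyl group.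

In both members two bonds form. N4-C6 closes one end of the chain onto the alkyne, and N9-C7 closes the other end. N4-N8 drops to a single bond, C6-C7 drops from a triple to a double bond, and no bond breaks as drawn. The varied group stands directly on N9, an atom that takes on a new bond, and it stays there through the reaction. Each product is a five-membered ring of N4, N8, N9, C7 and C6, with three neutral nitrogens in a row and the double bond between the two ring carbons.

The barriers are told at B3LYP-D3(BJ)/def2-SVP, in the gas phase, all of them; two barriers that lie 1.0 kcal/mol or less apart count as too close to call; no structure is optimised anew for the other kind of energy: geometries and harmonic frequencies are those of B3LYP-D3(BJ)/def2-SVP; the zero of both barriers is the separated molecules; to get the zero-point-corrected energy, the harmonic vibrations' zero-point energy is added to the electronic energy.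

In electronic energy the barrier is 4.2 kcal/mol for the trifluoroacetyl member and 19.2 kcal/mol for the methyl member, a gap of 15.0 kcal/mol with the trifluoroacetyl member as the lower.

The trifluoroacetyl member comes to a barrier of 5.3 kcal/mol in the zero-point-corrected energy, the methyl member to one of 19.9 kcal/mol; between the two lies a gap of 14.6 kcal/mol, the trifluoroacetyl member being the lower.

From electronic energy to the zero-point-corrected energy the trifluoroacetyl member's barrier moves by +1.1 kcal/mol and the methyl member's by +0.7 kcal/mol; taken as the methyl member's barrier less the trifluoroacetyl member's, the gap is +15.0 kcal/mol in electronic energy and +14.6 kcal/mol in the zero-point-corrected energy, a move of 0.4 kcal/mol.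

For the 532 pairs counted in this class, which 359 reactions make up, barriers move by 0.9 kcal/mol in the median, gaps by 0.2 kcal/mol, each taken without its sign; in eight of ten pairs the gap moves by 0.3 kcal/mol at most; the order that is called in electronic energy, in 355 pairs, stands in the zero-point-corrected energy in 342, is turned round in none and is too close to call in 13; the count holds this pair too.

Should a further pair of this class come up, take the gap in electronic energy as the estimate of the gap in the zero-point-corrected energy, usually to within 0.3 kcal/mol; a barrier by itself moves by 0.9 kcal/mol in the median, at least twice as far as a gap (0.2 kcal/mol); these numbers are on the change of the kind of energy alone, not on how true the harmonic treatment is.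

For this pair the gap's move is 0.4 kcal/mol: beyond the 0.3 kcal/mol of eight in ten; the order of the two holds, with the trifluoroacetyl member the lower in electronic energy as in the zero-point-corrected energy.

How often such an estimate holds was counted on some computed cases of the class; for further cases it may hold less often.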